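Which bonds change in the step `[N-:1]=[N+:2]=[O:3].COc1ccc([C:6]#[CH:9])cc1>>COc1ccc(-[c:6]2[n:1][n:2][o:3][cH:9]2)cc1`, and what barrier does the step carry? C6 of the alkyne `[CH:9]#[C:6]c1ccc(OC)cc1` bears a phenyl ring with a methoxy group para to the alkyne, and C9, the other end of the triple bond, bears one hydrogen. In `[N-:1]=[N+:2]=[O:3]` the three atoms form an open chain: N1 stands at one end with a formal negative charge, N2 stands in the middle with a formal positive charge, and O3 stands uncharged at the other end. Both links of the chain are drawn as double bonds. As drawn, from left to right, this step is a 1,3-dipolar cycloaddition of nitrous oxide to an alkyne. The oxygen end of the chain joins the alkyne carbon that bears hydrogen: O3-C9 forms. The nitrogen end joins the alkyne carbon that bears the aryl group: N1-C6 forms. The product holds a new five-membered ring of C6, N1, N2, O3 and C9, with the aryl group on C6 and the hydrogen on C9. It is drawn free of formal charges, and C9-C6, N2-N1 and O3-N2 are drawn as ring bonds. On geometries from B3LYP-D3(BJ)/def2-SVP throughout: electronic energies in the gas phase, with barriers from the separated molecules. From M06-2X/def2-TZVP to ωB97M-V/def2-TZVP this step's barrier goes from 32.9 kcal/mol to 29.7 kcal/mol: by -3.2 kcal/mol. The moves of 119 steps computed alike in its class have the median -3.2 kcal/mol; between -3.5 kcal/mol and -3.0 kcal/mol fall eight of ten moves: this step lies inside that span. Take the barrier at M06-2X/def2-TZVP of a next step computed alike and add the median of its class; the barrier at ωB97M-V/def2-TZVP should lie within 0.3 kcal/mol of that: eight of ten or more of the steps counted came within the allowance. Left as they are, this step's two barriers are 3.2 kcal/mol apart; the class's median added gives a sum of 29.7 kcal/mol, 0.0 kcal/mol away: within the allowance. The 119 steps counted include this step.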